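`O=[N+]([O-])c1[c:1]([C:4]([NH:2][c:8]2sc(CC)c[c:7]2C(N)=O)=[O:6])[cH:3]ccc1`

Start at the ethyl group on the thiophene and step past the ring sulfur to C8, which sits beside C7 and its primary carboxamide. From C8 the chain runs to N2, which carries H2, and on to C4, the carbonyl carbon holding O6. C4 also carries C1 of a benzene ring with a nitro group at the ortho position. Energies and structures come from OrbMol v2 (a neural network potential). The moving part is C4-N2, between the carbonyl carbon and the nitrogen. The step is a turn around the carbon-nitrogen bond of an N-aryl amide.

The forecaster saw the kind of step, the drawing and a short note on the start, and no number. It took the start for the ordinary amide form, with the thiophene on the oxygen side and H2 pointing away from O6, and judged that form well stabilised: H2 could reach the oxygen of the carboxamide on C7 and close a ring holding the thiophene flat against the amide, while O6 sat against the ring sulfur in a favourable contact. It judged the nitrophenyl ring already twisted out of the carbonyl plane by its ortho nitro group, with little conjugation to lose and little direct effect on the axis. Turning about C4-N2, it reasoned, broke the donation from the nitrogen into the carbonyl, a donation already weakened by the pull of the electron-poor thiophene, though the nitroaryl group made C4 more electrophilic and partly offset this. That pointed to a barrier below that of a simple alkyl amide, with the stabilised start adding to it. At the saddle it pictured the nitrogen going pyramidal and C4-N2 stretching almost to a single bond. The end form, it thought, kept the hydrogen bond from H2 in principle but lost the oxygen-sulfur contact and pushed the rings against each other, leaving it above the start.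

Now to the calculation. OrbMol v2 stands in for ωB97M-V in def2-TZVPD. The side of O6 is held by C8 in the first minimum and by H2 in the second minimum. Gas-phase electronic energy is meant, counted from the first minimum. The turn takes a climb of 18.1 kcal/mol to the saddle point. The barrier comes from a single starting conformer. On the barrier the forecaster named 16.5 kcal/mol, which is 1.6 kcal/mol too low. Counted from the start, the final form is 4.3 kcal/mol higher. That leaves 13.8 kcal/mol for the reverse step. For end minus start the guess came to 6.0 kcal/mol, 1.7 kcal/mol too high.

On the shape, begin with the axis itself. C4-N2 is 1.36 Å in the first minimum, 1.44 Å in the transition structure and 1.37 Å in the second minimum. For the axis at the transition state the forecast came to 1.43 Å, 0.01 Å too short. The sum of the three bond angles at N2 moves from 360° through about 345° at the saddle to 356°. The torsion angle O6-C4-N2-H2 reads 72° at the saddle point, against about 180° in the first minimum and about 15° in the second minimum. At the transition state C8 and H2 straddle the carbonyl plane and lean toward O6. A turn about C8-N2 comes with the motion. The twist about C8-N2 (zero when flat) reads about 25° at the saddle, against about 10° in the first minimum and about 35° in the second minimum. The departure from flat about C4-C1 reads about 55° at the saddle, against about 65° in the first minimum and about 80° in the second minimum. Only one of the two paths over the top was followed.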